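I start with the groups on the diene, as drawn in `CO[C:1]([C:5](C)=[CH2:2])=[CH2:6].FC(F)C[CH:4]=[O:7]>>CO[C:1]1=[C:5](C)[CH2:2][O:7][C@H:4](CC(F)F)[CH2:6]1`. C1 bears the methoxy group. C5 bears a methyl group. Those two are the inner carbons of the diene, and C6 and C2 are its methylene ends. The aldehyde carbon C4 carries a chain that ends in two fluorines. O7 is its oxygen.

I fix the bonds now. C6-C4 forms. C2-O7 forms. C1-C5 rises to a double bond. C6-C1, C5-C2 and C4-O7 each drop to a single bond. C1, C5, C2, O7, C4 and C6 end up as a six-membered ring.

The other member carries an ethyl group in that same spot: `CC[C:1]([C:5](C)=[CH2:2])=[CH2:6].FC(F)C[CH:4]=[O:7]>>CC[C:1]1=[C:5](C)[CH2:2][O:7][C@H:4](CC(F)F)[CH2:6]1`. One group changes and I keep my eye on it. It sits on C1. C1 gains neither new bond. It stands next to C6, which gains one.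

The forecaster reasoned that the difluoroethyl chain would make the carbonyl a decent electrophile. It reasoned that the diene would supply the electrons. An ethyl group on C1 should only slightly enrich the diene. The oxygen lone pair of the methoxy group should push density strongly onto C6. That carbon would have to act as the nucleophile toward C4. The forecaster concluded that the methoxy member would have the lower barrier. The forecaster guessed a size for the gap as well.

The level is ωB97M-V/def2-TZVP//B3LYP-D3(BJ)/def2-SVP in the gas phase, the energies are given in electronic energy and a barrier is counted from the separated molecules, unless something else is named. Each member's transition state is the exo one; the endo paths are not compared here. Now the two barriers. The blind forecast that the methoxy member would have the lower barrier holds: the barrier in electronic energy above the separated molecules at ωB97M-V/def2-TZVP//B3LYP-D3(BJ)/def2-SVP in the gas phase for the methoxy member, 21.7 kcal/mol, is lower than that for the ethyl member, 24.1 kcal/mol. I write the difference out. The barrier in electronic energy above the separated molecules at ωB97M-V/def2-TZVP//B3LYP-D3(BJ)/def2-SVP in the gas phase of the ethyl member lies 2.4 kcal/mol above that of the methoxy member. That leaves the size of the gap: the blind forecast of 5.0 kcal/mol for the gap by which the methoxy member would lie below the other, both barriers taken in electronic energy above the separated molecules at ωB97M-V/def2-TZVP//B3LYP-D3(BJ)/def2-SVP in the gas phase, came out 2.6 kcal/mol too large.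

Now I look at each transition state, one bond at a time. Bond orders are Wiberg bond orders in the IAO basis, at B3LYP-D3(BJ)/def2-SVP. The changed group stands beside C6. The bond to ask about is C6-C4. In the calculation, the share of its change in bond order that C6-C4 has made at the transition state of the ethyl member, 50%, is smaller than that at the transition state of the methoxy member, 56%. I move to the other forming bond, C2-O7, at the methylene end C2. Here the share of its change in bond order that C2-O7 has made at the transition state of the methoxy member, 26%, is smaller than that at the transition state of the ethyl member, 33%.

Then I stay inside each member and set its two bonds side by side. At the transition state of the methoxy member, C2-O7 is less advanced than C6-C4. At the transition state of the ethyl member, C6-C4 is further along than C2-O7. Now both forming bonds at once. The mean share of their change in bond order that the two forming bonds have made at the transition state of the methoxy member, 41%, and that at the transition state of the ethyl member, 41%, are about the same. How evenly do the two bonds change? The synchronicity at the transition state of the ethyl member, 0.80, is larger than that at the transition state of the methoxy member, 0.63. And where on the path does the saddle point sit? The transition state is central in both members.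

I go to the end of the path, with the ring closed. The reaction energy in electronic energy between the separate, relaxed molecules of the two sides at ωB97M-V/def2-TZVP//B3LYP-D3(BJ)/def2-SVP in the gas phase for the methoxy member, -27.6 kcal/mol, is higher than that for the ethyl member, -31.5 kcal/mol. I check the barriers once more. The barrier in electronic energy above the separated molecules at B3LYP-D3(BJ)/def2-SVP in the gas phase for the methoxy member, 14.5 kcal/mol, is lower than that for the ethyl member, 16.4 kcal/mol.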